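Start with what is drawn. The reactant `N#C/[C:2](=[N:7]/[C:5](N)=[C:9]=O)[NH:8][OH:3]` carries a ketene end: C9 is doubly bonded to its own oxygen and to C5, and C5 bears an amino group. C5 is tied through N7 to C2, which holds a cyano group and the nitrogen N8. N8 bears a hydrogen and the hydroxyl oxygen O3. Counting round, O3, N8, C2, N7, C5 and C9 can close a ring of six atoms, and that is the ring of reacting atoms at the transition state. In the product `[H]/[N:8]=[C:2](C#N)/[N:7]=[C:5](/N)[C:9](=O)[OH:3]` the hydroxyl group sits on C9, which has become the carbon of a carboxylic acid, and N8 is left as an imine nitrogen with its hydrogen. So C9-O3 forms and O3-N8 breaks. Along the chain, C9-C5 drops to a single bond, C5-N7 rises to a double bond, C2-N7 drops to a single bond and C2-N8 rises to a double bond.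

What would one expect from these drawings alone? The forecaster reasoned that C9 is the site open to attack and that O3 is the atom that attacks. It therefore expected the new bond to oxygen to start growing while the ketene takes up charge, and it expected the bond from oxygen to nitrogen to let go only afterwards. To the forecaster, that sequence of addition and then departure should give a path over one saddle point that runs in two recognisable stages. The forecaster argued that the bond from nitrogen to oxygen would have to be weakened a good deal at the saddle point, so the saddle point should sit about midway along the path. The forecaster weighed the weakness of that bond against the cost of distorting the ketene and pulling the chain into a ring, and it guessed a barrier on that basis.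

Now the path itself. Two conventions apply to what comes next: the level is B3LYP-D3(BJ)/def2-SVP in the gas phase and the energies are given in electronic energy, unless something else is named; a barrier is counted from the minimum at the reactant end of the path. Also, by bond order is meant the Wiberg bond order in the IAO basis.

The place to look at is the top of the hill, with an eye on the two bonds to O3. There, 44% into the stretch of the path in which the bonds change, the electronic energy at B3LYP-D3(BJ)/def2-SVP in the gas phase stands at 15.4 kcal/mol above the minimum at the reactant end of the path; C9-O3 is 1.84 Å long (bond order 0.44), O3-N8 is 1.65 Å long (0.69). As to location, the transition state comes at 44% of the stretch of the path in which the bonds change. The blind forecast that the transition state would be central does not hold: judged by how far the bond changes have come, the transition state is early.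

How high is that top? The path's own level gives a barrier in electronic energy above the minimum at the reactant end of the path at B3LYP-D3(BJ)/def2-SVP in the gas phase that comes to 15.4 kcal/mol. A single-point energy on the same geometries yields a barrier in electronic energy above the minimum at the reactant end of the path at ωB97M-V/def2-TZVP//B3LYP-D3(BJ)/def2-SVP in the gas phase that comes to 19.7 kcal/mol. On the height, the blind forecast of 28.0 kcal/mol for the barrier in electronic energy above the minimum at the reactant end of the path at B3LYP-D3(BJ)/def2-SVP in the gas phase came out 12.6 kcal/mol too high.

Which of the two bonds to O3 goes first? The midpoints of the two changes can be set side by side: C9-O3 is half changed at 54% of the stretch of the path in which the bonds change, and O3-N8 is half changed at 53% of that stretch. Concerning the sequence, the blind forecast that C9-O3 would change before O3-N8 along the path stays open: the calculation does not settle it. The forecast that the path would run in two stages does not hold: along the path the bonds change in one stage.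

What remains is the far end of the stretch, where the hydroxyl group has arrived on C9 and N8 stands alone with its hydrogen. At that end, 100% into the stretch of the path in which the bonds change, the electronic energy at B3LYP-D3(BJ)/def2-SVP in the gas phase stands at 45.2 kcal/mol below the minimum at the reactant end of the path; C9-O3 is 1.40 Å long (bond order 1.04), O3-N8 is 2.13 Å long (0.03).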